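B: What does the transition state of this step look like, and how high does it stand?

A: Take the drawing: `[C@H]1(O)[C@@H]([C@H](O[C@H]([C@@H]1O)O[C@@H]1OC=C2C([C@H]1[CH:6]=[CH2:5])=CCOC2=O)CF)O.C1CCC(CC1)[C:3]#[N+:4][O-:2]>>C1C([C:3]2[CH2:5][C@@H:6]([O:2][N:4]=2)[C@@H]2C3=CCOC(C3=CO[C@H]2O[C@H]2[C@H](O)[C@H]([C@@H]([C@H](O2)CF)O)O)=O)CCCC1`. In kind, the step is a cycloaddition of a nitrile oxide to a terminal alkene.

B: Which bonds have to form, and what becomes of the bonds in the two partners?

A: C5-C3 forms between the methylene end of the alkene and the carbon of the nitrile oxide. C6-O2 forms between the other alkene carbon and the oxygen of the nitrile oxide. In the product, C5-C6 drops to a single bond and C3-N4 drops to a double bond. The product carries a new five-membered ring.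

B: What sits on or next to the reacting atoms?

A: C3 bears the cyclohexyl group. C5 carries two hydrogens. C6 carries one hydrogen and is bonded to a ring carbon of the substrate. That ring carbon has a neighbour bearing two oxygens.

B: How long are the two new bonds at the saddle point?

A: The computed structure has C5-C3 at 2.12 Å and C6-O2 at 2.30 Å in the transition structure.

B: And in the product?

A: There the computation finds C5-C3 of length 1.51 Å at the end of the path and a C6-O2 distance of 1.44 Å at the end of the path.

B: How much bond is there at the transition state, then?

A: Here, GFN2-xTB gave the Wiberg bond orders and the charges. The structure shows a C5-C3 bond order of 0.29 at the saddle and a C6-O2 bond order of 0.19.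

B: And the bonds inside the partners, C5-C6, C3-N4 and N4-O2?

A: They come out with a C5-C6 bond order of 1.68, a C3-N4 bond order of 2.10 and an N4-O2 bond order of 1.35.

B: Now the energy. How high does it stand?

A: OrbMol v2 (a neural network potential) gave energies and structures. The potential mimics ωB97M-V with def2-TZVPD. Energies and geometries both include a correction from a small network trained on related steps at the potential's target DFT level. In what comes next, barriers count from the complex of the two partners, in gas-phase electronic energy. The step needs a barrier of 19.6 kcal/mol. One conformer and arrangement of the partners was followed, and a lower one may exist.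

B: And where does the step finish?

A: The calculation gives it a -38.5 kcal/mol reaction energy, from one end of the path to the other.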